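`c1cc([C@@H:8]([O:1][CH:9]=[CH2:4])[CH:5]=[CH2:2])ccn1>>c1cc(/[CH:8]=[CH:5]\[CH2:2][CH2:4][CH:9]=[O:1])ccn1`

`N#Cc1cccc([C@@H:8]([O:1][CH:9]=[CH2:4])[CH:5]=[CH2:2])c1>>N#Cc1cccc(/[CH:8]=[CH:5]\[CH2:2][CH2:4][CH:9]=[O:1])c1`

The two reactions shown share their class: either one, taken from left to right as drawn, is a Claisen-type [3,3]-sigmatropic rearrangement of an allyl vinyl or allyl aryl ether, sulfide or amine.

Only one group is swapped: the group on C8 is a 4-pyridyl ring in the 4-pyridyl member and a 3-cyanophenyl ring in the 3-cyanophenyl member. Left-hand side, for both: an ether, with O1 joining the vinyl unit C9 and C4 to C8, and C8 also carrying the vinyl unit C5 and C2. Right-hand side, for both: an open-chain aldehyde, with O1 on C9 as the carbonyl oxygen and the chain running C9, C4, C2, C5, C8, the aryl ring at its far end. New on the right is the C4-C2 bond; O1-C8 is gone. C9-O1 rises to a double bond and C4-C9 drops to a single bond. C8-C5 rises to a double bond and C5-C2 drops to a single bond. The changed group sits directly on C8, an atom whose bonds change: on the left C8 is the carbon bound to O1, on the right it is one end of the C8-C5 double bond. Inside that group, the pyridyl nitrogen stands para to the ring carbon on C8, and the cyano group stands meta to it, both further off.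

What is compared throughout is the electronic reaction energy at B3LYP-D3(BJ)/def2-SVP; lower means further towards the negative; at 1.0 kcal/mol or less apart, two reaction energies are too close to call; both reaction energies are defined alike: the difference between the reactant and the product, each at its lowest located minimum, with the left-hand side subtracted; the same structures, those optimised in the gas phase, are used in both media.

In the gas phase the reaction energy of the 4-pyridyl member is -18.9 kcal/mol and that of the 3-cyanophenyl member -20.4 kcal/mol: the 3-cyanophenyl member is lower in reaction energy by 1.5 kcal/mol.

For the reaction energy in a conductor-like polarizable continuum model of acetonitrile the calculation returns -21.0 kcal/mol for the 4-pyridyl member and -21.9 kcal/mol for the 3-cyanophenyl member; neither is named as the lower, since 0.9 kcal/mol is too close to call.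

The difference, the 3-cyanophenyl member's reaction energy less the 4-pyridyl member's, is itself a reaction energy: that of a formal exchange, the 3-cyanophenyl member's reaction run forwards and the 4-pyridyl member's run backwards.

The 4-pyridyl member's reaction energy shifts by -2.1 kcal/mol between the gas phase and the conductor-like model of acetonitrile; the 3-cyanophenyl member's shifts by -1.5 kcal/mol: the difference goes from -1.5 kcal/mol to -0.9 kcal/mol, a change of 0.6 kcal/mol.

In this class, where 1,477 pairs of 1,515 reactions are counted, signs aside, the median is 1.1 kcal/mol for a reaction energy's shift and 0.5 kcal/mol for a difference's change, and 1.1 kcal/mol bounds the change in eight pairs out of ten; of 1,083 pairs with a lower member in the gas phase, that member is still the lower in the conductor-like model of acetonitrile in 952, the other one in none, and the call is too close in 131; this pair was itself counted.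

For one more pair from the class, carry the difference in the gas phase over unchanged; eight times out of ten the difference in the conductor-like model of acetonitrile lies within 1.1 kcal/mol of that; the lower member stays the lower in 952 of 1,083 pairs that can be ranked; one reaction energy alone shifts by 1.1 kcal/mol in the median, at least double the 0.5 kcal/mol of a difference; what is measured is the change of medium, not the error of the continuum model.

Held against that rule, this pair's difference changes by 0.6 kcal/mol, within the rule's 1.1 kcal/mol; in the gas phase the lower reaction energy belongs to the 3-cyanophenyl member; in the conductor-like model of acetonitrile the call is too close.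

How often such an estimate holds was counted on some computed cases of the class; for further cases it may hold less often.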